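Given `FC(F)[C@@:3]12O[C@@H:5]([CH:1]=[CH:2]1)[C:8](C(F)(F)F)=[C:6]2C(F)(F)F>>FC(F)[c:3]1o[cH:5][c:8](C(F)(F)F)[c:6]1C(F)(F)F.[CH:2]#[CH:1]`, which bonds have to be broken and which have to be made, with C3-C2 and C5-C1 as the two that break?

As drawn, from left to right, this step is a retro-Diels-Alder loss of an alkyne from a 7-oxanorbornadiene to a furan.

The reactant is a bicycle of seven ring atoms, six carbons and one oxygen. C3 and C5 are its bridgeheads, and the oxygen atom links them directly as a one-atom bridge. Two bridges of two carbons each join the same bridgeheads: in one, C2 is bonded to C3 and C1 to C5; in the other, C6 is bonded to C3 and C8 to C5. Each of these two-carbon bridges is drawn with a double bond, C1-C2 in the one and C6-C8 in the other. The six carbons form a six-membered ring, and each two-carbon bridge closes a five-membered ring with the bridgeheads and the oxygen atom.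

C3 bears a difluoromethyl group and C5 bears one hydrogen, so the two bridgeheads differ as drawn. C6 and C8 each bear a trifluoromethyl group, while C1 and C2 each bear one hydrogen.

C3-C2 breaks and C5-C1 breaks, and with them the unsubstituted bridge is cut away from both bridgeheads. The oxygen atom keeps its bonds to C3 and C5. C1-C2 rises to a triple bond, and this pair of carbons becomes acetylene. C3-C6 rises to a double bond, C8-C5 rises to a double bond, and C6-C8 drops to a single bond. The five-membered ring of the oxygen atom, C3, C6, C8 and C5 is now the furan, with the difluoromethyl group on C3, hydrogen on C5 and a trifluoromethyl group on each of C6 and C8.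

Both barriers count from the reactant at its lowest located minimum, at B3LYP-D3(BJ)/def2-SVP in the gas phase, with geometries and harmonic frequencies of that level; in this class one molecule passes through the saddle point.

Added here is the change in zero-point energy, the energy that a molecule's vibrations keep even at absolute zero.

This reaction's barrier: 37.0 kcal/mol in electronic energy, 33.9 kcal/mol with zero-point energy; the correction is -3.1 kcal/mol.

In the 196 reactions counted for this class the median correction is -2.9 kcal/mol, four in five from -3.4 kcal/mol to -2.3 kcal/mol.

What to try on a further reaction of the class: take off 2.9 kcal/mol, allow a margin of 0.6 kcal/mol; at least four cases in five stayed inside that.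

Here: 34.1 kcal/mol with the median correction, 33.9 kcal/mol by the calculation: 0.2 kcal/mol apart, inside the margin.

How often such an estimate holds was counted on some computed cases of the class; for further cases it may hold less often.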